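`C/[CH:9]=[CH:1]/[CH:5]=[CH2:2].Clc1ccccc1[CH:6]=[O:8]`

Bonds to make: C2-C6 and C9-O8, in `C/[CH:9]=[CH:1]/[CH:5]=[CH2:2].Clc1ccccc1[CH:6]=[O:8]>>C[C@@H:9]1[CH:1]=[CH:5][CH2:2][C@H:6](c2ccccc2Cl)[O:8]1`. Reading the drawing, C9 carries the methyl group and C6 carries the chlorophenyl ring, so the new ring runs O8, C9, C1, C5, C2, C6. As drawn, from left to right, this step is a hetero-Diels-Alder reaction of a diene with a heterodienophile. On the way, C6-O8 drops to a single bond, C1-C9 and C2-C5 each drop to a single bond, and C5-C1 rises to a double bond. The reacting atoms form a ring of six atoms at the transition state, in the endo shape.

What I want pinned down for my own use is what "the barrier" of this one saddle point actually means. How high is it? From what starting point is it counted? Do the same structures give the same height when the method changes?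

Conventions, so I stop mixing them up: here the level is ωB97M-V/def2-TZVP//B3LYP-D3(BJ)/def2-SVP in the gas phase, energies are told in electronic energy and a barrier is measured from the separated molecules, save where something else is named. For this saddle point the calculation gives a 19.9 kcal/mol barrier in electronic energy above the separated molecules at ωB97M-V/def2-TZVP//B3LYP-D3(BJ)/def2-SVP in the gas phase.

The two partners also form a complex at the reactant end of the path, a minimum of its own. Counted from there, the same saddle point has a 22.8 kcal/mol barrier in electronic energy above the complex of the two partners at ωB97M-V/def2-TZVP//B3LYP-D3(BJ)/def2-SVP in the gas phase. How far apart do the two zeros lie at the level of the geometry itself? Counted from the complex of the two partners the barrier in electronic energy at B3LYP-D3(BJ)/def2-SVP in the gas phase is 4.8 kcal/mol higher than counted from the separated molecules. One caution: in a basis of this size each partner borrows the other's basis functions once the two are close, which lowers the complex and the transition state by a few kcal/mol against the separated molecules (basis-set superposition).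

Next question: the method. The geometries stay fixed from here on, and only the energy evaluation changes. One set of structures, the saddle point and the minima on both sides as optimised at B3LYP-D3(BJ)/def2-SVP, gives a barrier in electronic energy above the separated molecules in the gas phase of 15.3 kcal/mol at B3LYP-D3(BJ)/def2-SVP, 18.3 kcal/mol at M06-2X/6-311+G(d,p), 15.8 kcal/mol at PBE0-D3(BJ)/def2-TZVP, 18.5 kcal/mol at ωB97X-D/def2-SVP and 19.9 kcal/mol at ωB97M-V/def2-TZVP.

Now each shift against the level of the geometry, one at a time, for later reference. Start with the first of the three: set against B3LYP-D3(BJ)/def2-SVP, M06-2X/6-311+G(d,p)//B3LYP-D3(BJ)/def2-SVP raises the barrier, counted from the separated molecules, by 3.0 kcal/mol; both barriers are in electronic energy in the gas phase. Then the second one, on the smaller basis: set against B3LYP-D3(BJ)/def2-SVP, ωB97X-D/def2-SVP//B3LYP-D3(BJ)/def2-SVP raises the barrier, counted from the separated molecules, by 3.2 kcal/mol; both barriers are in electronic energy in the gas phase. The third one goes in the notes too: set against B3LYP-D3(BJ)/def2-SVP, PBE0-D3(BJ)/def2-TZVP//B3LYP-D3(BJ)/def2-SVP moves the barrier, counted from the separated molecules, by 0.5 kcal/mol: the two values count as about the same; both barriers are in electronic energy in the gas phase.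

Where does the step lead? The closed ring lies at the far end of the path. The step has a reaction energy that comes to -19.6 kcal/mol in electronic energy between the minima at the two ends of the path at ωB97M-V/def2-TZVP//B3LYP-D3(BJ)/def2-SVP in the gas phase. The same path has a reaction energy that comes to -15.3 kcal/mol in electronic energy between the minima at the two ends of the path at B3LYP-D3(BJ)/def2-SVP in the gas phase.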